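`C[C:7]1=[CH:5][CH:9]=[CH:8]C1.FC(F)(F)[CH:4]=[O:2]>>C[C@@:7]12C[C@@H:8]([CH:9]=[CH:5]1)[O:2][C@H:4]2C(F)(F)F`

`N#C[C:7]1=[CH:5][CH:9]=[CH:8]C1.FC(F)(F)[CH:4]=[O:2]>>N#C[C@@:7]12C[C@@H:8]([CH:9]=[CH:5]1)[O:2][C@H:4]2C(F)(F)F`

The two reactions shown share their class: either one, taken from left to right as drawn, is a hetero-Diels-Alder reaction of a diene with a heterodienophile.

One group separates the two structures: the methyl member carries a methyl group on C7 where the cyano member carries a cyano group. On the left-hand side of each reaction stand two molecules. One is a substituted cyclopentadiene, a five-membered ring with two carbon-carbon double bonds and one methylene. In it C7 is double-bonded to C5, and C9 is double-bonded to C8. The other is an aldehyde with a trifluoromethyl group on its carbonyl carbon C4, which is double-bonded to O2. On the right-hand side stands a single bridged bicyclic ether. It has two bonds that the left-hand side lacks: C7-C4 forms, and C8-O2 forms. C4-O2 drops to a single bond, C7-C5 drops to a single bond and C9-C8 drops to a single bond, while C5-C9 rises to a double bond. No pair of atoms loses its bond altogether; what is gone is three double bonds. The changed group sits directly on C7, an atom whose bonds change, on both sides. On the left C7 is a ring carbon in the double bond to C5; on the right it is a bridgehead, bonded to C4, C5, the methylene and the group itself.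

Reaction energies are ranked with their signs, the more negative being the lower, and not ranked at 1.0 kcal/mol or less apart; right-hand side less left-hand side, taken between the separate, relaxed molecules of the two sides: that is either member's reaction energy; structures are not part of the comparison: reactants and products are the gas-phase ones in both media; only the medium changes; the reaction energies stay electronic and at B3LYP-D3(BJ)/def2-SVP. For the reaction energy in the gas phase the calculation returns -18.2 kcal/mol for the methyl member and -11.1 kcal/mol for the cyano member: the methyl member is lower in reaction energy by 7.1 kcal/mol. Taken in a conductor-like polarizable continuum model of toluene, the reaction energy is -17.7 kcal/mol in the methyl member's case and -10.3 kcal/mol in the cyano member's: the methyl member is lower in reaction energy by 7.4 kcal/mol. The difference, the cyano member's reaction energy less the methyl member's, is what a formal exchange would cost or give: the cyano member's reaction forwards together with the methyl member's backwards. The step from the gas phase to the conductor-like model of toluene changes the reaction energy of the methyl member by +0.5 kcal/mol and that of the cyano member by +0.8 kcal/mol; the difference reads +7.1 kcal/mol in the gas phase and +7.4 kcal/mol in the conductor-like model of toluene and so changes by 0.3 kcal/mol. Within the class (479 counted pairs from 470 reactions), the median shift of a reaction energy is 1.1 kcal/mol in size, the median change of a difference 0.3 kcal/mol; eight in ten differences change by 0.7 kcal/mol or less; a lower member can be named in the gas phase in 337 pairs: in the conductor-like model of toluene the same member is lower in 324, the other in none, and the call is too close in 13; this pair is part of that count. Given a further pair from this class, take the difference in the conductor-like model of toluene to be its value in the gas phase: within 0.7 kcal/mol of that value eight times out of ten; of the 337 ranked pairs the ranking survives in 324; for a single reaction energy the median shift is 1.1 kcal/mol, two times the difference's 0.3 kcal/mol or more; the accuracy of the continuum model is not what these counts test. In this pair the difference changes by 0.3 kcal/mol, within the rule's 0.7 kcal/mol; in the gas phase as in the conductor-like model of toluene, the lower reaction energy belongs to the methyl member.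

How often such an estimate holds was counted on some computed cases of the class; for further cases it may hold less often.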